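`Fc1ccc([C:1]#[N+:6][O-:2])cc1.C[C:8]#[C:9]Br`

Start with the bonds, class. Two new bonds have to appear: C1-C9 forms and O2-C8 forms. You can read both off the labelled reaction, `Fc1ccc([C:1]#[N+:6][O-:2])cc1.C[C:8]#[C:9]Br>>C[c:8]1[o:2][n:6][c:1](-c2ccc(F)cc2)[c:9]1Br`.

Who brings which atom? The first partner, `Fc1ccc([C:1]#[N+:6][O-:2])cc1`, carries the chain C1, N6, O2, with a formal positive charge drawn on N6 and a formal negative charge on O2. C1 also holds the fluorophenyl ring. The second partner, `C[C:8]#[C:9]Br`, is an alkyne. C8 bears the methyl group and C9 bears the bromine. Join C1 to C9 and O2 to C8, and a ring of five atoms closes in the product `C[c:8]1[o:2][n:6][c:1](-c2ccc(F)cc2)[c:9]1Br`: C8, O2, N6, C1, C9. The triple bond C1-N6 is drawn as part of that ring afterwards, and the alkyne bond C9-C8 is one of its edges.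

Now the questions you want to carry along the path. Where on the path does the transition state lie? How far have C1-C9 and O2-C8 each come when you get there? How high is the barrier? Does the path have one stage or several?

Two conventions are needed for what comes next. On the bonds, bond orders are Wiberg bond orders in the IAO basis. On the energies, what follows is electronic energy at B3LYP-D3(BJ)/def2-SVP in the gas phase wherever nothing else is named, with each barrier counted from the complex of the two partners.

Begin with the overall shape: in the calculation, the path runs in one stage. The reacting atoms form a ring of five atoms at the saddle point, so look at the two open edges of that ring. Where is the saddle point? The computed path says that the transition state comes at 24% of the stretch of the path in which the bonds change. Look at the two gaps right beside it: 25% into the stretch of the path in which the bonds change, the electronic energy at B3LYP-D3(BJ)/def2-SVP in the gas phase stands at 18.9 kcal/mol above the complex of the two partners; C1-C9 is 2.27 Å long (bond order 0.25), O2-C8 is 2.30 Å long (0.20).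

What does that say about the position of the saddle point? Judged by how far the bond changes have come, the transition state is early. And which of the two new bonds has come further there? C1-C9 and O2-C8 are about equally far along at the transition state.

Now the height. Along this path the summit stands as an 18.9 kcal/mol barrier in electronic energy above the complex of the two partners at B3LYP-D3(BJ)/def2-SVP in the gas phase. On the same geometry, a second level of theory yields a 20.8 kcal/mol barrier in electronic energy above the complex of the two partners at ωB97M-V/def2-TZVP//B3LYP-D3(BJ)/def2-SVP in the gas phase.

Past the summit, you can mark where each new bond stands midway. For the carbon-carbon bond, C1-C9 reaches half of its change at 47% of the stretch of the path in which the bonds change. For the oxygen-carbon bond, O2-C8 reaches half of its change at 58% of that stretch.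

Finally, move toward the product end and look again at the same two distances, at their bond orders, and at the energy: 75% into the stretch of the path in which the bonds change, the electronic energy at B3LYP-D3(BJ)/def2-SVP in the gas phase stands at 27.2 kcal/mol below the complex of the two partners; C1-C9 is 1.62 Å long (bond order 0.99), O2-C8 is 1.78 Å long (0.78).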